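Which bonds have to be made and broken in `c1coc([C:3]2=[CH:9][CH2:12][CH2:1][CH:10]=[CH:4]2)c1.N#C/[CH:13]=[CH:11]/C#N>>c1coc(-[c:3]2[cH:4][cH:10][cH:1][cH:12][cH:9]2)c1.N#C[CH2:13][CH2:11]C#N`? H12-C13 and H1-C11 have to form, and H12-C12 and C1-H1 have to break. The step drawn here, read from left to right, is a transfer of two hydrogens from a dihydroarene to an alkene, drawn as one step.

What is the dihydroarene? Look at `[CH:10]1=[CH:4][C:3](c2ccco2)=[CH:9][CH2:12][CH2:1]1`: you have a six-membered carbon ring, and going round it you meet C3, C9, C12, C1, C10 and C4. C3-C9 is drawn as a double bond, and so is C10-C4, and a ring single bond joins C3 to C4. C12 and C1 are neighbouring ring methylene carbons, each with two hydrogens: H12 is one of the pair on C12, H1 one of the pair on C1. What sits on the ring? C3 carries a furan ring, five-membered with one oxygen, attached through the furan carbon next to that oxygen; C9, C10 and C4 each carry one hydrogen.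

And the alkene? In `N#C/[CH:13]=[CH:11]/C#N` you find the double bond C13-C11, drawn trans, and each of its two carbons bears one hydrogen and one cyano group.

Where does each hydrogen go? H12 passes from C12 to C13, and H1 passes from C1 to C11. What happens in the six-membered ring? C12-C1 gains double-bond character, and so do C12-C9 and C1-C10, while C10-C4 and C3-C9 drop in order. No bond of the furan ring and no bond of a cyano group changes as drawn.

What is new on the right? You now have a benzene ring with the furan ring on C3, and a saturated chain in which a single bond C13-C11 links two methylene carbons, each bearing its cyano group, with the former H12 on C13 and the former H1 on C11.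

Counted from the separated molecules: electronic energies, gas phase, geometries from B3LYP-D3(BJ)/def2-SVP throughout. The barrier of this step: 18.1 kcal/mol at B3LYP-D3(BJ)/def2-SVP; 29.7 kcal/mol at ωB97M-V/def2-TZVP; the move, +11.6 kcal/mol. For that change the class's median is +11.4 kcal/mol over 33 steps computed alike; eight of ten lie between +10.8 kcal/mol and +11.9 kcal/mol; this step lies inside that span. A next step of this class computed alike: its barrier at B3LYP-D3(BJ)/def2-SVP plus the class's median, give or take 0.6 kcal/mol, is what to expect at ωB97M-V/def2-TZVP: it held in eight of ten or more of these steps. This step's own sum, 29.5 kcal/mol, misses its barrier at ωB97M-V/def2-TZVP by 0.2 kcal/mol: within the allowance; without the median added the miss is 11.6 kcal/mol; this step is itself among the 33 steps counted.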